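You asked: when this diene adds across this aldehyde, which ways can the ring close, and how high is each barrier?

Let us begin with what the drawings show. The diene is `C/[CH:1]=[CH:6]/[CH:9]=[CH2:2]`. A methyl group sits on C1, C2 at the other end is a methylene end, and C6 and C9 are the two inner carbons. The aldehyde is `FC(F)[CH:5]=[O:7]`. A difluoromethyl group sits on the carbonyl carbon C5, and O7 is the carbonyl oxygen.

Each end of the diene must bond to one end of the carbonyl group, so two pairings exist. The ortho pairing runs `C/[CH:1]=[CH:6]/[CH:9]=[CH2:2].FC(F)[CH:5]=[O:7]>>C[C@@H:1]1[CH:6]=[CH:9][CH2:2][O:7][C@@H:5]1C(F)F`. In it, C1-C5 forms and C2-O7 forms. The carbon with the methyl group and the carbon with the difluoromethyl group end up as neighbours in the ring. The meta pairing runs `C/[CH:1]=[CH:6]/[CH:9]=[CH2:2].FC(F)[CH:5]=[O:7]>>C[C@H:1]1[CH:6]=[CH:9][CH2:2][C@@H:5](C(F)F)[O:7]1`. In it, C2-C5 forms and C1-O7 forms, and the ring oxygen stands between C1 and C5. Either way the product has a six-membered ring containing oxygen. C5-O7 drops to a single bond, C6-C9 rises to a double bond, and C1-C6 and C9-C2 drop to single bonds.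

Each pairing goes by two names, endo and exo, with the same bonds made in both. Their products differ in the configuration drawn at C1. The endo ortho path ends at `C[C@@H]1C=CCO[C@@H]1C(F)F` and the exo ortho path at `C[C@H]1C=CCO[C@@H]1C(F)F`. The endo meta path ends at `C[C@H]1C=CC[C@@H](C(F)F)O1` and the exo meta path at `C[C@@H]1C=CC[C@@H](C(F)F)O1`.

What would a forecaster say from the structures alone? The forecaster reasoned that the methyl group on C1 would polarise the diene and make C2 its most nucleophilic end. It reasoned that the two fluorines would make C5 strongly electrophilic. The forecaster expected that a C2-C5 bond would be the best orbital match, with C1-O7 closing the ring. It expected that the ortho paths would suffer from a mismatched C1-C5 bond and from two groups on adjacent ring carbons. Both meta paths should therefore lie below both ortho paths. The forecaster expected that the endo meta path would lie slightly below the exo meta path. The forecaster expected that the exo ortho path would lie below the endo ortho path, because the endo approach would put the difluoromethyl group on the same face as the methyl group.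

Unless the sentence names something else, read every energy as electronic energy at ωB97M-V/def2-TZVP on geometries from B3LYP-D3(BJ)/def2-SVP in the gas phase and every barrier as measured from the separated molecules. The blind forecast that the barriers would rise in the order the endo meta path, the exo meta path, the exo ortho path and the endo ortho path does not hold: in rising order of the barrier in electronic energy above the separated molecules at ωB97M-V/def2-TZVP//B3LYP-D3(BJ)/def2-SVP in the gas phase: the endo meta path, 15.9 kcal/mol, and the exo meta path, 16.4 kcal/mol, about the same; the endo ortho path, 20.6 kcal/mol; the exo ortho path, 22.4 kcal/mol.

Take the two meta paths side by side. The barrier in electronic energy above the separated molecules at ωB97M-V/def2-TZVP//B3LYP-D3(BJ)/def2-SVP in the gas phase of the exo meta path and that of the endo meta path lie 0.5 kcal/mol apart, which counts as about the same. The endo meta path and the exo meta path lie too close to name a winner. For the two endo paths, the barrier in electronic energy above the separated molecules at ωB97M-V/def2-TZVP//B3LYP-D3(BJ)/def2-SVP in the gas phase of the endo meta path lies 4.7 kcal/mol below that of the endo ortho path. Across the four paths, the calculation finds a range of 6.5 kcal/mol between the lowest and the highest value of the barrier in electronic energy above the separated molecules at ωB97M-V/def2-TZVP//B3LYP-D3(BJ)/def2-SVP in the gas phase in the series.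

What do the transition states look like? At each one the reacting atoms form a ring of six atoms. Bond orders are Wiberg bond orders in the IAO basis, at B3LYP-D3(BJ)/def2-SVP.

Begin with the ortho pairing, where the optimised structure shows C1-C5 at 2.05 Å and C2-O7 at 2.06 Å at the transition state of the endo ortho path. In that structure, C1-C5 stands at 46% of its change in bond order, and C2-O7 stands at 34% of its change in bond order. The transition state of the endo ortho path is central.

Its exo partner has C1-C5 at 2.12 Å and C2-O7 at 2.03 Å at the transition state of the exo ortho path. At that point, C1-C5 stands at 43% of its change in bond order, and C2-O7 stands at 36% of its change in bond order. The transition state of the exo ortho path is early.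

Now the meta pairing, where the endo form has C2-C5 at 1.99 Å and C1-O7 at 2.16 Å at the transition state of the endo meta path. Here C2-C5 stands at 48% of its change in bond order, and C1-O7 stands at 29% of its change in bond order. At the transition state of the endo meta path, C1-O7 is less advanced than C2-C5, and the transition state of the endo meta path is early.

The exo form comes to C2-C5 at 2.04 Å and C1-O7 at 2.12 Å at the transition state of the exo meta path. For these two bonds, C2-C5 stands at 46% of its change in bond order, and C1-O7 stands at 30% of its change in bond order. At the transition state of the exo meta path, C1-O7 is less advanced than C2-C5, and the transition state of the exo meta path is early.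

Last come the products of the four paths. In rising order of the reaction energy in electronic energy between the separate, relaxed molecules of the two sides at ωB97M-V/def2-TZVP//B3LYP-D3(BJ)/def2-SVP in the gas phase: the endo meta path, -35.2 kcal/mol, and the exo meta path, -34.2 kcal/mol, about the same; the endo ortho path, -32.2 kcal/mol, and the exo ortho path, -31.8 kcal/mol, about the same.

Does the reaction energy go along with the barrier here?

Among the four paths, in every pair that differs in both, the lower barrier in electronic energy above the separated molecules at ωB97M-V/def2-TZVP//B3LYP-D3(BJ)/def2-SVP in the gas phase goes with the lower reaction energy between the separate, relaxed molecules of the two sides; in one further pair the barrier differs though the reaction energy does not.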